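Student: What happens when these two molecules react, and how high is the barrier along the way?

Tutor: Let us read the drawing slowly before any numbers come in: `[CH:5]#[N+:2][CH2-:7].C[C:4]1=[CH:9]C(=O)OC1=O>>C[C@@:4]12C(=O)OC(=O)[C@@H:9]1[CH2:7][N:2]=[CH:5]2`. Take the left partner first. C5 carries one hydrogen and is joined by a triple bond to N2. N2 holds the positive charge and sits between C5 and C7. C7 is a methylene end with the negative charge. The right partner is a ring of five atoms, four carbons and one oxygen, with two carbonyl groups. In that partner C4 bears a methyl group and C9 bears a hydrogen, a double bond joins C4 to C9, and each of the two is bonded to a carbonyl carbon of the ring.

As drawn, from left to right, this step is a 1,3-dipolar cycloaddition of a nitrile ylide to an alkene.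

Now compare the two sides of the arrow. Two bonds form, C5-C4 and C7-C9. C4-C9 drops to a single bond, and C5-N2 drops to a double bond. C4 then carries the methyl group, its carbonyl carbon, C9 and C5, and C9 carries its hydrogen, its carbonyl carbon, C4 and C7. A new ring closes through C5, N2, C7, C9 and C4, and it shares C4-C9 with the old ring.

The drawing leaves three things open, and I will put each as a question when we reach it. Two conventions come first. The bond orders are of Wiberg's kind, in the IAO basis. Also, unless something else is named, barriers are counted from the complex of the two partners and given in electronic energy, in the gas phase, at B3LYP-D3(BJ)/def2-SVP.

Keep your eye on C5 and C4, and on C7 and C9: in the calculation, 25% of the way along the stretch of the path in which the bonds change, the electronic energy at B3LYP-D3(BJ)/def2-SVP in the gas phase lies 4.2 kcal/mol above the complex of the two partners; C5-C4 measures 2.40 Å (bond order 0.19), C7-C9 measures 2.59 Å (0.16).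

Where does the transition state lie? 31% of the stretch of the path in which the bonds change lies before the transition state.

How high does it stand? The step has a barrier of 4.4 kcal/mol above the complex of the two partners, in electronic energy at B3LYP-D3(BJ)/def2-SVP in the gas phase. Beside it stands a barrier of 5.5 kcal/mol above the complex of the two partners, in electronic energy at ωB97M-V/def2-TZVP//B3LYP-D3(BJ)/def2-SVP in the gas phase.

How far have the bond changes come at that point? Judged by how far the bond changes have come at the transition state, 22% on average (under 40% early, over 60% late), the transition state is early; the per cent of the stretch says where it lies on the way, which is another measure. The path runs in one stage.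

Return once more to C5 and C4, and to C7 and C9: 76% of the way along the stretch of the path in which the bonds change, the electronic energy at B3LYP-D3(BJ)/def2-SVP in the gas phase lies 23.7 kcal/mol below the complex of the two partners; C5-C4 measures 1.81 Å (bond order 0.77), C7-C9 measures 2.02 Å (0.73).

The point at 76% of that stretch is not the path's end: its energy stands 34.4 kcal/mol above the minimum at the product end of the path. The whole path has a -58.1 kcal/mol reaction energy between the minima at the two ends of the path, in electronic energy at B3LYP-D3(BJ)/def2-SVP in the gas phase. For steps of this kind the more reliable ωB97M-V/def2-TZVP puts the reaction energy about 8 kcal/mol lower than B3LYP-D3(BJ)/def2-SVP does, which would make it about -66 kcal/mol for this step.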